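`C/[CH:9]=[NH+:7]/[CH2-:1].O[CH3:3]`

Methyl on C9, one hydrogen on N7 with the formal positive charge, and a methylene end at C1 with the formal negative charge: that's the azomethine ylide in `C/[CH:9]=[NH+:7]/[CH2-:1].O[CH3:3]>>C[CH2:9][NH:7][CH2:1][CH2:3]O`, and its partner is methanol, with three hydrogens and the hydroxyl group on C3. The steps classed with this one are steps that start from two molecules, taken from a public data set and computed anew; they share one pattern of bonds with it: a carbon-carbon bond forms, a carbon-hydrogen bond forms, a carbon-hydrogen bond breaks and a carbon-nitrogen double bond becomes a single bond. The class takes in which changing bonds share an atom and leaves out all else in a structure; in size the members go up to 10 non-hydrogen atoms.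

Reading the ylide as a chain: C1, N7, C9 in a row, with the double bond drawn between N7 and C9. C1 has two hydrogens, C9 has one. Methanol attaches through its carbon at the C1 end, and C3-C1 is the new carbon-carbon bond. H3 is the hydrogen that changes partner: C3-H3 breaks and C9-H3 forms, putting it at the far end of the chain from C3. C9-N7 drops to a single bond. At the saddle point the reacting atoms form a ring of five atoms: C1, N7, C9, H3 and C3. The product is a neutral amino alcohol: C9 is now the methylene of an ethyl group on N7, and a two-carbon link, C1 then C3, runs from N7 to the hydroxyl group.

On geometries from B3LYP-D3(BJ)/def2-SVP throughout: electronic energies in the gas phase, with barriers from the separated molecules. Between B3LYP/def2-SVP and B3LYP-D3(BJ)/def2-SVP this step's barrier moves by -5.0 kcal/mol: from 33.3 kcal/mol to 28.3 kcal/mol. The class's own record, 78 steps computed alike: a median move of -5.6 kcal/mol, eight of ten from -7.5 kcal/mol to -4.2 kcal/mol: this step lies inside that span. In eight of ten or more of these steps the class's median, added to the barrier at B3LYP/def2-SVP, gave the barrier at B3LYP-D3(BJ)/def2-SVP to within 1.9 kcal/mol: on a next step of the class computed alike allow for that much. On this step itself the barrier at B3LYP/def2-SVP lies 5.0 kcal/mol from the one at B3LYP-D3(BJ)/def2-SVP; the median added brings it to 27.7 kcal/mol, 0.6 kcal/mol away: within the allowance. This step belongs to the 78 steps counted.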